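`C/[C:5]([CH3:6])=[CH:2]/[CH:1]=[CH:8]\C=C\F`

Start with the groups: C5 carries two methyl groups, and C8 carries one hydrogen and a fluoroethenyl group, in the reaction `C/[C:5]([CH3:6])=[CH:2]/[CH:1]=[CH:8]\C=C\F>>C[C:5](=[CH2:6])/[CH:2]=[CH:1]\[CH2:8]/C=C/F`. The step drawn here, read from left to right, is a [1,5]-sigmatropic hydrogen shift.

What is the reactant? It is an open chain with three conjugated double bonds: one between C5 and C2, one between C1 and C8, and one in the fluoroethenyl group, with fluorine on the end carbon of the chain. Which of the two methyl groups takes part? The one labelled C6, and it holds H6. The other methyl group on C5 carries no label and keeps all its bonds. What do you see in the middle of the chain? C2 and C1 each bear one hydrogen and are joined by a single bond as drawn. The double bond between C1 and C8 is drawn cis, with C2 and the fluoroethenyl group on the same side. The double bond of the fluoroethenyl group is drawn trans on both sides of the arrow.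

Which bonds change? One bond breaks and one forms: H6-C6 breaks, and the new bond is H6-C8. Between those two carbons, four bonds change their order. C6-C5 rises to a double bond, C5-C2 drops to a single bond, C2-C1 rises to a double bond, and C1-C8 drops to a single bond.

What is new in the product? C6 is now a methylene end on C5, C2 and C1 share a double bond drawn cis, and C8 bears two hydrogens, the former H6 among them, beside its fluoroethenyl group.

Counted from the reactant at its lowest located minimum; in this class one molecule passes through the saddle point; all at B3LYP-D3(BJ)/def2-SVP in the gas phase, the geometries and harmonic frequencies too. The energy that vibrations keep at absolute zero, the zero-point energy, differs between starting point and saddle point: that difference is added. A correction of -3.2 kcal/mol leads from 43.4 kcal/mol in electronic energy to 40.2 kcal/mol with zero-point energy. 610 reactions counted for the class: a median correction of -3.0 kcal/mol, four in five between -3.5 kcal/mol and -2.4 kcal/mol. For a further reaction of the class: its electronic barrier less 3.0 kcal/mol, margin 0.6 kcal/mol: enough in at least four of five counted reactions. 43.4 kcal/mol less 3.0 kcal/mol leaves 40.4 kcal/mol; computed: 40.2 kcal/mol; the gap, 0.2 kcal/mol, lies inside the margin.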